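Read as drawn, the step `N[C:4](N)=[CH:7][CH:8]=O>>N[CH:4](N)[CH:7]=[C:8]=O` starts from a molecule with two amino groups on C4, one hydrogen on C7, and on C8 a doubly bonded oxygen together with H8. The steps of one class all share one pattern of changing bonds between the same elements; in this step a carbon-hydrogen bond forms, a carbon-hydrogen bond breaks, a carbon-carbon single bond becomes a double bond and a carbon-carbon double bond becomes a single bond; the members are steps that start from one molecule, taken from a public data set and computed anew. Of a structure only the changing bonds, and which of them have an atom in common, decide on membership; 8 non-hydrogen atoms is the largest member's size. The reactant `N[C:4](N)=[CH:7][CH:8]=O` is an aldehyde: C8 is the aldehyde carbon, H8 is the aldehyde hydrogen, and C7 links that carbon to C4, the carbon that carries both amino groups. The drawn double bond joins C4 and C7, and the alkene unit therefore has two nitrogens at one end and a carbonyl carbon at the other. C8-H8 breaks and C4-H8 forms, with H8 passing between two carbons that are joined through C7 and have no bond of their own. C8-C7 rises to a double bond, and C4-C7 drops to a single bond. At the saddle point the reacting atoms C4, C7, C8 and H8 form a ring of four atoms. The product `N[CH:4](N)[CH:7]=[C:8]=O` is a ketene, and its C4 is a saturated carbon bearing the former H8 and both amino groups.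

Counted from the minimum at the reactant end of the path: electronic energies, gas phase, geometries from B3LYP-D3(BJ)/def2-SVP throughout. This step's barrier is 59.9 kcal/mol at M06-2X/def2-TZVP and 58.5 kcal/mol at ωB97M-V/def2-TZVP: it moves by -1.4 kcal/mol. For that change the class's median is -1.3 kcal/mol over 194 steps computed alike; eight of ten lie between -1.9 kcal/mol and -0.7 kcal/mol; this step lies inside that span. Take the barrier at M06-2X/def2-TZVP of a next step computed alike and add the median of its class; the barrier at ωB97M-V/def2-TZVP should lie within 0.6 kcal/mol of that: it held in eight of ten or more of these steps. Taken as it is, this step's barrier at M06-2X/def2-TZVP misses the one at ωB97M-V/def2-TZVP by 1.4 kcal/mol; adding the median gives 58.6 kcal/mol and leaves 0.1 kcal/mol: within the allowance. This step belongs to the 194 steps counted.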